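A forecaster given this step had the drawn structures, the bonds that change, the level and the medium in hand, and it had no number from the calculation. The step as drawn is `COC(=O)[c:2]1[n:1][cH:5][cH:9][n:6][n:10]1.CC[C:3](C)=[CH2:11]>>CC[C@@:3]1(C)[C@@:2]2(C(=O)OC)[N:1]=[CH:5][C@H:9]([N:6]=[N:10]2)[CH2:11]1`. As drawn, from left to right, this step is a Diels-Alder reaction of an azine with an alkene. Partner A is `COC(=O)[c:2]1[n:1][cH:5][cH:9][n:6][n:10]1`, which bears N1, C2, C5, N6, C9 and N10, and partner B is `[CH2:11]=[C:3](C)CC`, which bears C3 and C11.

In the six-membered ring of partner A, C2 bears the ester group and stands between N1 and N10, while C9 carries one hydrogen and is joined to C5 and N6. In partner B, C3 bears a methyl and an ethyl group, and C11 is the methylene end. Two bonds form, C2-C3 and C9-C11, while C3-C11 drops from a double to a single bond, and the product is bicyclic, with a double bond between N6 and N10 and another between N1 and C5.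

The forecaster pictured the ring as the acceptor and the alkene as the donor. It reasoned that electron release from the two alkyl groups on C3 should make C11 the nucleophilic end. The forecaster judged C9 to be open and electrophilic, and it expected C11 to engage C9 most tightly. The forecaster argued that C2-C3 should trail, since C2 would carry the ester group and C3 would become quaternary. The forecaster expected the C2-C3 distance to be clearly the longer of the two at the saddle point. It also expected the ester group to help the barrier. The forecaster reasoned that the alkene would lack a heteroatom donor and that disrupting the ring's electron system would cost energy. It concluded that thermal activation would be needed. The forecaster pictured one bond advanced and the other barely begun. It concluded that the transition state would be central.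

The calculation locates a saddle point with a single imaginary frequency of 497i cm-1, and the path runs in one stage. The optimised structure has C9-C11 measuring 1.99 Å at the transition state. The forecast of 2.15 Å for C9-C11 is 0.16 Å longer than the calculated value. The second new bond appears as C2-C3 measuring 2.41 Å. The forecast of 2.55 Å for C2-C3 is 0.14 Å longer than the calculated value and counts as a hit. In the product the same two bonds appear as C9-C11 measuring 1.55 Å at the product end of the path and C2-C3 measuring 1.61 Å. Turning to the motion across the saddle point, of the stretching of the two forming bonds in the imaginary mode, C9-C11 makes up 79%.

How high does this saddle point stand? For the energies, what follows is electronic energy at ωB97M-V/def2-TZVP on geometries from B3LYP-D3(BJ)/def2-SVP in the gas phase wherever nothing else is named, with each barrier counted from the complex of the two partners. With the saddle point and the minima on both sides kept as optimised at B3LYP-D3(BJ)/def2-SVP, the barrier in electronic energy above the complex of the two partners in the gas phase comes to 20.2 kcal/mol at B3LYP-D3(BJ)/def2-SVP, 23.6 kcal/mol at B3LYP/6-31G(d), 21.1 kcal/mol at M06-2X/6-311+G(d,p), 22.9 kcal/mol at ωB97X-D/def2-SVP and 23.3 kcal/mol at ωB97M-V/def2-TZVP. The blind forecast of 23.0 kcal/mol for the barrier in electronic energy above the complex of the two partners at ωB97M-V/def2-TZVP//B3LYP-D3(BJ)/def2-SVP in the gas phase lies 0.3 kcal/mol under the calculated value and counts as a hit. The step as a whole comes with a -12.6 kcal/mol reaction energy in electronic energy between the minima at the two ends of the path at ωB97M-V/def2-TZVP//B3LYP-D3(BJ)/def2-SVP in the gas phase.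

The saddle point can also be taken apart into its two partners. The electronic distortion energy of partner B at B3LYP-D3(BJ)/def2-SVP in the gas phase, 13.9 kcal/mol, is smaller than that of partner A, 23.1 kcal/mol. Against these two costs stands an electronic interaction energy of -25.0 kcal/mol between the two distorted partners at the transition state at B3LYP-D3(BJ)/def2-SVP in the gas phase.

For the electronic side of the step, charges are IAO charges and bond orders are Wiberg bond orders in the IAO basis, at B3LYP-D3(BJ)/def2-SVP. Partner A has taken up 0.19 e of charge at the transition state, and partner B has given up 0.19 e of charge at the transition state. The new bonds stand at a bond order of 0.49 for C9-C11 at the transition state and a bond order of 0.26 for C2-C3. Within the ring, the saddle point has a bond order of 1.63 for N10-N6 and a bond order of 1.62 for N1-C5, and the alkene of partner B shows a bond order of 1.41 for C3-C11.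

How far have the two new bonds come? C9-C11 has made 51% of its change in bond order, and C2-C3 has made 29% of its change in bond order. At the transition state, C9-C11 is further along than C2-C3. The two forming bonds have made 40% of their change in bond order on average at the transition state, with a synchronicity of 0.73 at the transition state. The blind forecast that the transition state would be central holds: this is a central transition state.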